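Bonds to track in `O=[S:6]1(=O)[CH2:8][CH:2]=[CH:7][C:4](c2ccc(F)cc2)=[CH:5][CH2:9]1>>O=[S:6]=O.Fc1ccc(/[C:4](=[CH:7]/[CH:2]=[CH2:8])[CH:5]=[CH2:9])cc1`: C8-S6 and C9-S6 both break. S6 sits in a seven-membered ring and is bonded to C8 and C9, so losing those two bonds sets it free with its two oxygens. The ring carbon C4 carries the para-fluorophenyl group. The rest of the change is in the carbon chain. C2-C7 drops to a single bond, and so does C4-C5. C8-C2 rises to a double bond, and so do C7-C4 and C5-C9.

The step drawn here, read from left to right, is a cheletropic loss of sulfur dioxide from a 2,7-dihydrothiepine 1,1-dioxide to a hexa-1,3,5-triene whose middle double bond is cis along the chain.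

Note for later: the saddle point and the minima on both sides were optimised at B3LYP-D3(BJ)/def2-SVP, and every other level here is a single point on those geometries. Open questions: how high is the saddle point at each level, and what does each level give for the two ends of the step?

Convention, before any number: barriers are counted from the reactant at its lowest located minimum; unless something else is named they are given in electronic energy, in the gas phase, at B3LYP-D3(BJ)/def2-SVP. The starting value is a barrier of 23.4 kcal/mol in electronic energy above the reactant at its lowest located minimum at B3LYP-D3(BJ)/def2-SVP in the gas phase. Keeping that basis set and taking the dispersion term away, the step has a barrier of 21.6 kcal/mol in electronic energy above the reactant at its lowest located minimum at B3LYP/def2-SVP//B3LYP-D3(BJ)/def2-SVP in the gas phase. A change of basis set brings a barrier of 25.9 kcal/mol in electronic energy above the reactant at its lowest located minimum at B3LYP-D3(BJ)/6-31G(d)//B3LYP-D3(BJ)/def2-SVP in the gas phase. Next comes a barrier of 37.4 kcal/mol in electronic energy above the reactant at its lowest located minimum at M06-2X/def2-TZVP//B3LYP-D3(BJ)/def2-SVP in the gas phase. The remaining level gives a barrier of 40.2 kcal/mol in electronic energy above the reactant at its lowest located minimum at ωB97M-V/def2-TZVP//B3LYP-D3(BJ)/def2-SVP in the gas phase.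

Now the reaction energies, for the ring on one side and `O=S=O` plus `C=C/C=C(\C=C)c1ccc(F)cc1` on the other. The step starts from a reaction energy of 13.8 kcal/mol in electronic energy between the separate, relaxed molecules of the two sides at B3LYP-D3(BJ)/def2-SVP in the gas phase. Taking the dispersion term away gives a reaction energy of 5.0 kcal/mol in electronic energy between the separate, relaxed molecules of the two sides at B3LYP/def2-SVP//B3LYP-D3(BJ)/def2-SVP in the gas phase. The change of basis set gives a reaction energy of 17.1 kcal/mol in electronic energy between the separate, relaxed molecules of the two sides at B3LYP-D3(BJ)/6-31G(d)//B3LYP-D3(BJ)/def2-SVP in the gas phase. Next comes a reaction energy of 21.7 kcal/mol in electronic energy between the separate, relaxed molecules of the two sides at M06-2X/def2-TZVP//B3LYP-D3(BJ)/def2-SVP in the gas phase. The remaining level gives a reaction energy of 21.6 kcal/mol in electronic energy between the separate, relaxed molecules of the two sides at ωB97M-V/def2-TZVP//B3LYP-D3(BJ)/def2-SVP in the gas phase.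

What is each shift in the barrier against the geometry's own level? The dispersion term has its own entry: at B3LYP-D3(BJ)/def2-SVP, in electronic energy, the D3(BJ) dispersion term raises the barrier, counted from the reactant at its lowest located minimum, by 1.8 kcal/mol. For the basis set, in electronic energy in the gas phase, the change from B3LYP-D3(BJ)/def2-SVP to B3LYP-D3(BJ)/6-31G(d)//B3LYP-D3(BJ)/def2-SVP raises the barrier, counted from the reactant at its lowest located minimum, by 2.5 kcal/mol. Turning to the next level, in electronic energy in the gas phase, the change from B3LYP-D3(BJ)/def2-SVP to M06-2X/def2-TZVP//B3LYP-D3(BJ)/def2-SVP raises the barrier, counted from the reactant at its lowest located minimum, by 14.0 kcal/mol. And for the remaining one, in electronic energy in the gas phase, the change from B3LYP-D3(BJ)/def2-SVP to ωB97M-V/def2-TZVP//B3LYP-D3(BJ)/def2-SVP raises the barrier, counted from the reactant at its lowest located minimum, by 16.8 kcal/mol.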